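What happens, bond by bond, when this azide meets this alkene?

Start with the drawing: `Fc1c(F)c(F)c([N:8]=[N+:6]=[N-:9])c(F)c1F.C/[CH:4]=[CH:3]/C>>C[C@H:4]1[N:8](c2c(F)c(F)c(F)c(F)c2F)[N:6]=[N:9][C@@H:3]1C`. On the left stands the chain N8, N6, N9. N8 is the nitrogen that carries the benzene ring with five fluorine atoms on it. N6 sits in the middle with a formal plus charge, and N9 is the terminal nitrogen with a formal minus charge and no substituent. On the right stand C3 and C4, the two carbons of the double bond. Each of them carries one methyl group and one hydrogen, so the two ends of the alkene are alike as drawn.

As drawn, from left to right, this step is a 1,3-dipolar cycloaddition of an azide to an alkene.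

Now read the right-hand side. N8 is bonded to C4 and N9 is bonded to C3, which gives two new bonds: N8-C4 forms and N9-C3 forms. The product holds a five-membered ring of three nitrogen atoms and two carbon atoms. C4-C3 drops to a single bond, and N8-N6 drops to a single bond as well. The fluorinated ring stays on N8, and the methyl groups stay on C4 and C3.

That much is drawing. What it leaves open is how the energy and the new bonds run along the path, and for that we turn to the calculation. Keep your eye on the two pairs of atoms that the new bonds join, N8 with C4 and N9 with C3.

Two conventions come in here. What follows is electronic energy at B3LYP-D3(BJ)/def2-SVP in the gas phase, with each barrier counted from the complex of the two partners, wherever nothing else is named. The bond orders are of Wiberg's kind, in the IAO basis. Every point we stop at gives a place on the path, an energy, and the two new distances with their bond orders.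

Where does the transition state lie? The transition state lies at 42% of the stretch of the path in which the bonds change. At that point, look at N8-C4 and N9-C3: at 42% of the stretch of the path in which the bonds change, the electronic energy at B3LYP-D3(BJ)/def2-SVP in the gas phase is 17.7 kcal/mol above the complex of the two partners, with N8-C4 at 2.22 Å (bond order 0.27), N9-C3 at 2.11 Å (0.37).

How high is that barrier? The climb comes out as a barrier of 17.7 kcal/mol above the complex of the two partners, in electronic energy at B3LYP-D3(BJ)/def2-SVP in the gas phase. Beside it stands a barrier of 22.7 kcal/mol above the complex of the two partners, in electronic energy at ωB97M-V/def2-TZVP//B3LYP-D3(BJ)/def2-SVP in the gas phase.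

Is the transition state early or late? Early or late is judged here by the bond orders: on average the two forming bonds have come 34% of their way at the transition state (early under 40%, late over 60%), which makes it early; the place on the way, in per cent of the stretch, is a second measure. Along the path the bonds change in one stage.

Then look once more at N8-C4 and N9-C3: at 99% of the stretch of the path in which the bonds change, the electronic energy at B3LYP-D3(BJ)/def2-SVP in the gas phase is 12.4 kcal/mol below the complex of the two partners, with N8-C4 at 1.62 Å (bond order 0.87), N9-C3 at 1.51 Å (0.95).

At 99% of that stretch the path is not yet at its end: the energy there lies 9.5 kcal/mol above the minimum at the product end of the path. The step has a reaction energy of -21.9 kcal/mol between the minima at the two ends of the path, in electronic energy at B3LYP-D3(BJ)/def2-SVP in the gas phase.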